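This case turns on the bonds that form and break at a copper centre holding a hydride and an alkene together: `[CuH:1]<-1<-2(<-[CH2:5]=[CH:3]2CSc2nsc(n2)NC(=S)Nc2ccc(Cl)cc2)<-[P:2](C)(C)c2c(cccc2)[P]1(C)C>>[Cu:1]<-1([C@H:3]([CH3:5])CSc2nsc(NC(=S)Nc3ccc(cc3)Cl)n2)<-[P:2](C)(C)c2c(cccc2)[P]1(C)C`. As drawn, C5-H1 forms, and Cu1-H1 and Cu1-C5 break. What happens here is the shift of a hydride from copper to the end carbon of a bound alkene.

The reading starts at the metal. At the start Cu1 bears bis(dimethylphosphino)benzene, and this chelate holds Cu1 through P2 and through the second phosphorus atom, each of which carries methyl groups and sits on the benzene backbone. Besides the chelate, Cu1 carries H1 as a hydride and holds the alkene side-on through C3 and C5. C5 is the terminal carbon of that alkene, and C3 carries a side chain that ends in a chlorophenyl thiourea. The atom in motion is H1. C3 ends as the carbon bonded to Cu1 in a copper alkyl, and C5 ends as a methyl group. The chelate and the side chain keep their connections throughout. Both geometries and energies were obtained with OrbMol v2 (a neural network potential); OrbMol v2 approximates ωB97M-V/def2-TZVPD, and a small network taught at this level on like steps corrected geometries and energies alike.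

The drawing leaves some matters open. Which carbon of the alkene takes H1, and did the calculation choose that carbon? The drawing fixed the direction of addition, the calculation did not find it, and the direction that puts Cu1 on C5 is not part of this account. The side chain also holds a thiourea: does that group compete for the hydride? Whether the hydride would take another group of the molecule first was not examined. Which spin state do the structures have? All three points were computed with paired spins, as a singlet.

The shape comes next, beginning on the copper side of the moving hydrogen. Before the step Cu1-H1 is 1.58 Å, at the transition state 1.59 Å. Cu1-C5 is 2.11 Å before the step, 2.07 Å at the saddle and 2.90 Å after the step. C5-H1 is 1.70 Å at the saddle point and 1.10 Å after the step. The alkene carbons are followed through the same points. C3-C5 runs from 1.37 Å before the step to 1.42 Å in the transition state and to 1.53 Å after the step. The contacts to the metal in the copper alkyl complete the geometry. Cu1-C3 is 2.00 Å after the step, and at the saddle point Cu1-P2 is 2.25 Å, after the step 2.29 Å.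

The energies finish the walk. Gas-phase electronic energy is meant, counted from the starting form. The step crosses a saddle point 7.1 kcal/mol above the start. The path was traced from a single starting conformer. Counted from the start, the final form is 20.0 kcal/mol lower. Electronic energies contain no zero-point energy, and a hydrogen moves in this step. The other steps of the cycle were not computed.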